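`[c:6]1([c:2](-[c:8]2[c:1](cc(c[cH:5]2)O)OC)[o:4]c2cc(ccc12)OC)[CH:3]=O`, molecule A, starts at a methoxy group on the fused benzene ring of a benzofuran; the walk runs round that ring to O4, on to C2, and out along C2-C8 into a benzene ring with a hydroxy group. The energies and geometries were produced by a neural network potential named OrbMol v2. Next to the axis of molecule A, C6 bears an acyl carbon, O4 is bare, C1 bears a methoxy group and C5 bears a hydrogen.

`[c:14]1(ccc[cH:13][c:12]1-[c:16]1[c:9](ccc(C(NC[C@@H]2Oc3ccccc3OC2)=O)[cH:10]1)[C:11](NCC(=O)OC)=O)OC`, molecule B, starts at a methyl ester, from which a methylene carbon and an amide nitrogen lead to the carbonyl carbon C11. The benzene ring beyond it carries a further amide, whose nitrogen leads through a methylene group to a benzodioxane ring, and C16-C12 joins that benzene ring to its partner. Of the four atoms beside the axis of molecule B, C9 bears an acyl carbon, C10 bears a hydrogen, C14 bears a methoxy group and C13 bears a hydrogen.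

`c1nc(N)nc(c1)-c1[nH:21][c:24]([c:19](C(=O)N)c1)-[c:22]1[cH:23]c(cc[c:17]1[O:18]C)Cl`, molecule C, starts at a chlorine on a benzene ring, on the carbon bonded to C23. The walk goes on through C22-C24 into a pyrrole ring, which holds an aminopyrimidine ring on the carbon bonded to N21. Around C22-C24 of molecule C, C17 bears a methoxy group, C23 bears a hydrogen, C19 bears an acyl carbon and N21 bears a hydrogen.

In each the step is the passage of two joined aromatic rings through one plane. How do the barriers rank? The potential was trained to match ωB97M-V/def2-TZVPD. Molecule C comes first, its pyrrole ring turning against the chlorine-bearing benzene ring. Going through the plane brings C17 of molecule C past N21 and C23 past C19. At the transition state the twist about C22-C24 of molecule C comes to 2°; it is about 35° in the first minimum and about 40° in the second minimum. At the transition state, where C17 of molecule C meets N21, O18···H21 is down to 1.90 Å. Counting starts at the starting form, with gas-phase electronic energy. The passage requires a barrier of 1.5 kcal/mol for molecule C. A single starting conformer stands behind each barrier. The end minus the start of molecule C is 0.0 kcal/mol, too little to call one the lower. Each molecule has one computed saddle point here, and more may exist.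

Molecule A follows, with the furan ring turning against the hydroxy-bearing benzene ring. At the saddle point C6 of molecule A faces C5 and O4 faces C1. At the saddle point the angle between the two ring planes of molecule A comes to 0°; it is about 55° in the first minimum and about 55° in the second minimum. Where C6 of molecule A passes C5, H3···H5 closes to 1.74 Å at the saddle point. The route over the top includes a climb of 7.1 kcal/mol to the saddle point for molecule A. The end minus the start of molecule A is 0.1 kcal/mol, too little to call one the lower. These molecules differ in more than the groups beside the axis.

Molecule B comes last, with a benzene ring on each side of its axis. Going through the plane brings C9 of molecule B past C13 and C10 past C14. The twist about C16-C12 of molecule B reads 1° at the saddle, against about 65° in the first minimum and about 60° in the second minimum. Where C9 of molecule B passes C13, the nearest approach is C11···H13 at 2.08 Å. C11-C9 of molecule B turns as well on the way. Here the motion takes a barrier of 12.4 kcal/mol for molecule B. Counted from the start, the final form of molecule B is 1.9 kcal/mol higher. Ranked by rising barrier: molecule C, molecule A, molecule B.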